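What has to happen to the bonds in `[CH:2]#[N+:8][CH2-:7].C[C:6]([N+](=O)[O-])=[CH2:9]>>C[C@:6]1([N+](=O)[O-])[CH2:7][N:8]=[CH:2][CH2:9]1`, and how high is the barrier?

Two bonds have to be made, C2-C9 and C7-C6, and C9-C6 drops to a single bond. As drawn, from left to right, this step is a 1,3-dipolar cycloaddition of a nitrile ylide to an alkene. The nitrile ylide, `[CH:2]#[N+:8][CH2-:7]`, is a chain of three heavy atoms: C2, N8 and C7. C2 carries one hydrogen and is joined to N8 by a triple bond. N8 carries the formal positive charge and bears no hydrogen. C7 is a methylene carbon with the formal negative charge, joined to N8 by a single bond. The two ends of this chain, C2 and C7, are the atoms that take up the new bonds.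

The alkene, `[CH2:9]=[C:6](C)[N+](=O)[O-]`, has its double bond between C6 and C9. C9 is a methylene end with two hydrogens. C6 bears no hydrogen: it carries a methyl group and a nitro group, and the nitro group is attached through its nitrogen.

The pairing as drawn puts C2 on C9 and C7 on C6. The ylide carbon with one hydrogen meets the methylene end of the alkene, and the ylide methylene carbon meets the carbon with the methyl and nitro groups. No bond is broken outright in the drawing. The triple bond between C2 and N8 appears as a double bond in the product, and N8-C7 is drawn single on both sides of the arrow.

The product, `C[C@@:6]1([N+](=O)[O-])[CH2:9][CH:2]=[N:8][CH2:7]1`, is a ring of five atoms: C6, C7, N8, C2 and C9. The formal charges on N8 and C7 are gone, and the ring's one double bond lies between N8 and C2. C6 now bears C7, C9, the methyl group and the nitro group, and it is drawn with a defined configuration.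

Electronic energies in the gas phase, barriers from the complex of the two partners; both levels on geometries from B3LYP-D3(BJ)/def2-SVP. The barriers here count from the complex to which the two molecules first bind: at M06-2X/def2-TZVP it lies 5.4 kcal/mol below them, and from them the barrier would read -0.1 kcal/mol, a negative number. From M06-2X/def2-TZVP to ωB97M-V/def2-TZVP this step's barrier goes from 5.3 kcal/mol to 5.8 kcal/mol: by +0.5 kcal/mol. For that change the class's median is 0.0 kcal/mol over 193 steps computed alike; eight of ten lie between -0.3 kcal/mol and +0.5 kcal/mol; this step lies at the upper edge of that span. Between M06-2X/def2-TZVP and ωB97M-V/def2-TZVP the class's median move is small, 0.0 kcal/mol: on a next step of this class computed alike it is the allowance that counts: 0.5 kcal/mol around the barrier at M06-2X/def2-TZVP with the median added, as in eight of ten or more of these steps. This step's own sum, 5.3 kcal/mol, misses its barrier at ωB97M-V/def2-TZVP by 0.5 kcal/mol: within the allowance; without the median added the miss is 0.5 kcal/mol; this step is itself among the 193 steps counted.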